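`CC(C)/[CH:7]=[S+:3]/[O-:8].c1coc([C:6]#[CH:5])c1>>CC(C)[C@H:7]1[S:3][O:8][C:6](c2ccco2)=[CH:5]1`

`Clc1ccc(/[CH:7]=[S+:3]/[O-:8])cc1.c1coc([C:6]#[CH:5])c1>>Clc1ccc([C@@H:7]2[S:3][O:8][C:6](c3ccco3)=[CH:5]2)cc1`

The two reactions shown share their class: either one, taken from left to right as drawn, is a 1,3-dipolar cycloaddition of a sulfine (a thiocarbonyl oxide) to an alkyne.

Both reactions share the alkyne on the left-hand side: a furan ring is joined through C6 to the triple bond C5-C6, and C5 is the terminal carbon, carrying hydrogen. The sulfine unit beside it is also common to both: C7 is double-bonded to S3, and S3 carries O8, with a formal positive charge on S3 and a formal negative charge on O8. On the right-hand side of each reaction stands one neutral molecule, with a five-membered ring made up of C7, S3, O8, C6 and C5 in that sequence. Two bonds are new there, and they join the two molecules of the left-hand side into that ring: C7-C5 forms, and O8-C6 forms. The drawing has no bond broken outright. C7-S3 drops to a single bond, and C5-C6 goes from a triple to a double bond. The formal charges on S3 and O8 are absent on the right-hand side. The one group that is changed is the group on C7: the isopropyl member has an isopropyl group there, the 4-chlorophenyl member a 4-chlorophenyl group. On both sides of each reaction this group sits directly on C7, an atom whose bonds change. The chlorine of the 4-chlorophenyl member stands on the ring carbon opposite the one bonded to C7.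

The level B3LYP-D3(BJ)/def2-SVP and electronic energy are common to the four reaction energies; either member's reaction energy is a difference between the separate, relaxed molecules of the two sides: right-hand side less left-hand side; reactants and products keep their gas-phase structures, and the solvent model is applied to these in a single-point calculation; a difference of 1.0 kcal/mol or less is too close to call; above that, the lower reaction energy is the more negative or less positive one. The reaction energies in the gas phase are -68.0 kcal/mol (the isopropyl member) and -63.5 kcal/mol (the 4-chlorophenyl member); the isopropyl member's reaction energy is the lower of the two, by 4.5 kcal/mol. In a conductor-like polarizable continuum model of acetonitrile, -62.6 kcal/mol is computed as the reaction energy of the isopropyl member, -58.7 kcal/mol as that of the 4-chlorophenyl member; the difference comes to 3.9 kcal/mol, and the lower value belongs to the isopropyl member. On paper, the 4-chlorophenyl member's reaction forwards and the isopropyl member's backwards add up to an exchange, whose energy is the 4-chlorophenyl member's reaction energy less the isopropyl member's. The step from the gas phase to the conductor-like model of acetonitrile changes the reaction energy of the isopropyl member by +5.4 kcal/mol and that of the 4-chlorophenyl member by +4.8 kcal/mol; the difference between the two changes by 0.6 kcal/mol, from +4.5 kcal/mol to +3.9 kcal/mol. The count for this class covers 566 pairs built from 461 reactions: this change of medium shifts a reaction energy by 4.7 kcal/mol and the difference within a pair by 0.5 kcal/mol, median sizes; in eight pairs out of ten the difference changes by at most 1.0 kcal/mol; ranking is possible in the gas phase for 435 pairs: in the conductor-like model of acetonitrile the ranking comes out the same in 411, opposite in 1, too close to call in 23; this pair is part of that count. On a further pair from this class, the difference in the conductor-like model of acetonitrile can be put equal to the one in the gas phase, a rule that is off by 1.0 kcal/mol or less eight times out of ten; of the 435 ranked pairs the ranking survives in 411; single reaction energies are shifted at least twice as much, 4.7 kcal/mol against 0.5 kcal/mol in the median; the accuracy of the continuum model is not what these counts test. This pair: a change of 0.6 kcal/mol in the difference, within the 1.0 kcal/mol that covers eight pairs in ten; in the gas phase as in the conductor-like model of acetonitrile, the lower reaction energy belongs to the isopropyl member.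

How often such an estimate holds was counted on some computed cases of the class; for further cases it may hold less often.

The def2-SVP basis is too small for the bonds of oxidised sulfur. With the geometries unchanged, a better level, ωB97M-V/def2-TZVP, gives gas-phase reaction energies of -55.5 kcal/mol for the isopropyl member and -54.5 kcal/mol for the 4-chlorophenyl member. By those values the two reaction energies are too close to rank. In acetonitrile, by the same solvent shifts as above, they become -50.1 kcal/mol for the isopropyl member and -49.7 kcal/mol for the 4-chlorophenyl member, so there the two reaction energies are too close to rank.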